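Which groups sit on or next to the reacting atoms in `C[C:8]#[N+:7][CH-:4]/[C:3](C)=[N:1]/c1ccc(C(F)(F)F)cc1>>C[c:8]1[n:7][cH:4][c:3](C)[n:1]1-c1ccc(C(F)(F)F)cc1`?

The step drawn here, read from left to right, is a ring closure of a C-imidoyl nitrile ylide to an imidazole.

A methyl group sits on C8, the carbon of the triple bond C8-N7. N7 carries the formal positive charge and is bonded to C4, which carries the formal negative charge and one hydrogen. C4 is bonded to C3, which bears a methyl group of its own and is double-bonded to N1. N1 bears an aryl group, a benzene ring with a trifluoromethyl group para to the nitrogen. The reactant is an open chain of five atoms in the order C8, N7, C4, C3, N1, with a methyl group on the carbon at one end and the aryl group on the nitrogen at the other.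

Which bond is new? The two ends of that chain are unbonded in the reactant, and C8-N1 forms between them. No bond breaks in the drawn step.

Which bonds keep their atoms and change their order? Writing the product with localised bonds, C8-N7 drops from a triple to a double bond. C3-N1 drops to a single bond, and C4-C3 rises to a double bond.

What is new in the product? It is a neutral five-membered ring of three carbons and two nitrogens, and the formal charges of the reactant are gone. In that ring N1 bears the aryl group and is bonded to C8, which bears its methyl group and stands between the two nitrogens.

Counted from the reactant at its lowest located minimum: electronic energies, gas phase, geometries from B3LYP-D3(BJ)/def2-SVP throughout.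

Between B3LYP/def2-SVP and B3LYP-D3(BJ)/def2-SVP this step's barrier moves by -1.1 kcal/mol: from 2.3 kcal/mol to 1.2 kcal/mol.

For that change the class's median is -0.9 kcal/mol over 42 steps computed alike; eight of ten lie between -1.2 kcal/mol and 0.0 kcal/mol; this step lies inside that span.

In eight of ten or more of these steps the class's median, added to the barrier at B3LYP/def2-SVP, gave the barrier at B3LYP-D3(BJ)/def2-SVP to within 0.9 kcal/mol: on a next step of the class computed alike allow for that much.

This step's own sum, 1.4 kcal/mol, misses its barrier at B3LYP-D3(BJ)/def2-SVP by 0.2 kcal/mol: within the allowance; without the median added the miss is 1.1 kcal/mol; this step is one of the 42 steps counted.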